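How high is the barrier of the step `C=C/[CH:4]=[C:7](CC)\[CH:5]=[CH:9]/[CH3:8]>>C=C[CH2:4]/[C:7](CC)=[CH:5]\[CH:9]=[CH2:8]`, and how far does its number depend on the way it is quoted?

C8 is the methyl carbon at one end of the chain and carries H8. C8 is bonded to C9, and C9 is double-bonded to C5. C5 is joined to C7, which bears the ethyl group and a double bond to C4. C4 carries the vinyl group. The bond H8-C4 forms and H8-C8 breaks. C8-C9 and C5-C7 each rise to a double bond, and C9-C5 and C7-C4 each drop to a single bond. As drawn, from left to right, this step is a [1,5]-sigmatropic hydrogen shift.

The forecaster reasoned that the step would cost one unit of conjugation, with the vinyl group on C4 cut off behind a new methylene carbon. It reasoned that an internal double bond would be traded for a terminal methylene, with lower alkene substitution. Both effects should push the same way, so the step should be uphill. The forecaster assumed that the cyclic transition state would be costly, with the breaking carbon-hydrogen bond only partly compensated. The reactant's extra conjugation should lower the starting point and thereby raise the barrier. The vinyl group on C4 and the ethyl group on C7 should offer only slight stabilization of the transition state. The uphill direction should add a little more.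

The convention comes before any figure: the level is ωB97M-V/def2-TZVP//B3LYP-D3(BJ)/def2-SVP in the gas phase and the energies are given in electronic energy, unless something else is named; a barrier is counted from the reactant at its lowest located minimum. The saddle point stands at a barrier of 41.3 kcal/mol in electronic energy above the reactant at its lowest located minimum at ωB97M-V/def2-TZVP//B3LYP-D3(BJ)/def2-SVP in the gas phase. The blind forecast of 37.0 kcal/mol for the barrier in electronic energy above the reactant at its lowest located minimum at ωB97M-V/def2-TZVP//B3LYP-D3(BJ)/def2-SVP in the gas phase lies 4.3 kcal/mol under the calculated value.

The same geometries can be passed through other levels. Across them, the barrier in electronic energy above the reactant at its lowest located minimum in the gas phase, always with the saddle point and the minima on both sides as optimised at B3LYP-D3(BJ)/def2-SVP, comes to 37.6 kcal/mol at B3LYP-D3(BJ)/def2-SVP, 40.9 kcal/mol at B3LYP/6-31G(d), 41.0 kcal/mol at M06-2X/6-311+G(d,p), 40.7 kcal/mol at ωB97X-D/6-311+G(d,p) and 41.3 kcal/mol at ωB97M-V/def2-TZVP. Each of these levels can also be set against the level of the geometry. Set against B3LYP-D3(BJ)/def2-SVP, B3LYP/6-31G(d)//B3LYP-D3(BJ)/def2-SVP raises the barrier, counted from the reactant at its lowest located minimum, by 3.3 kcal/mol, both in electronic energy in the gas phase. Likewise, set against B3LYP-D3(BJ)/def2-SVP, M06-2X/6-311+G(d,p)//B3LYP-D3(BJ)/def2-SVP raises the barrier, counted from the reactant at its lowest located minimum, by 3.4 kcal/mol, both in electronic energy in the gas phase. In the same comparison, set against B3LYP-D3(BJ)/def2-SVP, ωB97X-D/6-311+G(d,p)//B3LYP-D3(BJ)/def2-SVP raises the barrier, counted from the reactant at its lowest located minimum, by 3.2 kcal/mol, both in electronic energy in the gas phase.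

Continuum media are the remaining variation. Going from the gas phase to a conductor-like polarizable continuum model of acetonitrile at B3LYP-D3(BJ)/def2-SVP, in electronic energy, moves the barrier, counted from the reactant at its lowest located minimum, by 0.3 kcal/mol, which counts as about the same, and going from the gas phase to the SMD (solvation model based on density) continuum model of acetonitrile at B3LYP-D3(BJ)/def2-SVP, in electronic energy, moves the barrier, counted from the reactant at its lowest located minimum, by 0.4 kcal/mol, which counts as about the same. For the other solvent, going from the gas phase to a conductor-like polarizable continuum model of toluene at B3LYP-D3(BJ)/def2-SVP, in electronic energy, moves the barrier, counted from the reactant at its lowest located minimum, by 0.2 kcal/mol, which counts as about the same, and going from the gas phase to the SMD (solvation model based on density) continuum model of toluene at B3LYP-D3(BJ)/def2-SVP, in electronic energy, moves the barrier, counted from the reactant at its lowest located minimum, by 0.3 kcal/mol, which counts as about the same.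

What remains is where the step leads. The step ends at a 1.1 kcal/mol reaction energy in electronic energy between the minima at the two ends of the path at ωB97M-V/def2-TZVP//B3LYP-D3(BJ)/def2-SVP in the gas phase. The same path carries a 2.6 kcal/mol reaction energy in electronic energy between the minima at the two ends of the path at B3LYP-D3(BJ)/def2-SVP in the gas phase. The calculation also reports a 3.3 kcal/mol reaction energy in electronic energy between the separate, relaxed molecules of the two sides at ωB97M-V/def2-TZVP//B3LYP-D3(BJ)/def2-SVP in the gas phase. The blind forecast of 5.0 kcal/mol for the reaction energy in electronic energy between the separate, relaxed molecules of the two sides at ωB97M-V/def2-TZVP//B3LYP-D3(BJ)/def2-SVP in the gas phase lies 1.7 kcal/mol over the calculated value and counts as a hit.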